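`Fc1cc(F)c[c:1]([S@@+:6]([CH2-:4])[CH2:5][CH3:2])c1`

The bonds to be made and broken are H2-C4, H2-C2 and C5-S6, in the reaction `Fc1cc(F)c[c:1]([S@@+:6]([CH2-:4])[CH2:5][CH3:2])c1>>Fc1cc(F)c[c:1]([S:6][CH3:4])c1.[CH2:5]=[CH2:2]`.

The step drawn here, read from left to right, is an alpha',beta elimination of a free sulfonium ylide over five centres, the ylide carbon taking the beta hydrogen, giving an alkene and a sulfide.

What is the reactant? It is `[CH2-:4][S@@+:6]([CH2:5][CH3:2])[c:1]1cc(F)cc(F)c1`, an ylide in which S6 bears a formal positive charge and C4, a methylene carbon bonded to S6, a formal negative charge. Besides C4, S6 bears two further carbons: C5 of an ethyl group and C1 of a phenyl ring with fluorine at both meta positions.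

Where do the bond changes fall? H2 stands on C2, the terminal methyl carbon of the ethyl group, and C2 is bonded to C5, the methylene carbon on S6. H2-C2 breaks, H2-C4 forms and C5-S6 breaks.

What is new in the products? In the sulfide `[CH3:4][S:6][c:1]1cc(F)cc(F)c1`, C4 bears three hydrogens, the former H2 among them, and is a neutral methyl group on S6, which carries a formal charge of zero and bears two carbons. In `[CH2:5]=[CH2:2]`, C2-C5 rises to a double bond, and C2 and C5 each bear two hydrogens.

In this class one molecule passes through the saddle point; level, geometries and harmonic frequencies: B3LYP-D3(BJ)/def2-SVP, gas phase; both barriers count from the reactant at its lowest located minimum.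

At absolute zero the vibrations still hold energy, the zero-point energy; its change up to the saddle point corrects the electronic barrier.

This step shows 12.6 kcal/mol as electronic barrier and 10.4 kcal/mol with zero-point energy, hence a correction of -2.2 kcal/mol.

-2.2 kcal/mol is the median correction over 62 of the class's steps, and -2.4 kcal/mol to -1.9 kcal/mol holds four in five of them; the step told here lies inside that range.

The rule to carry over: electronic barrier less 2.2 kcal/mol gives the barrier with zero-point energy, within 0.3 kcal/mol for at least four in five counted steps.

On this step the rule predicts 10.4 kcal/mol, the calculation finds 10.4 kcal/mol, 0.0 kcal/mol away, inside the margin. With the geometries unchanged, a better level, ωB97M-V/def2-TZVP, gives this step an electronic barrier of 21.0 kcal/mol.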